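`N#Cc1ccc([N:9]=[N+:5]=[N-:4])cc1.CO/[CH:7]=[CH:6]/C`

The ring in which the bonds change holds five atoms, N4, N5 and N9 of one molecule and C6 and C7 of the other, in the reaction `N#Cc1ccc([N:9]=[N+:5]=[N-:4])cc1.CO/[CH:7]=[CH:6]/C>>CO[C@H:7]1[N:4]=[N:5][N:9](c2ccc(C#N)cc2)[C@@H:6]1C`. As drawn, from left to right, this step is a 1,3-dipolar cycloaddition of an azide to an alkene. Partner A is `N#Cc1ccc([N:9]=[N+:5]=[N-:4])cc1`, which bears N4, N5 and N9, and partner B is `C/[CH:6]=[CH:7]/OC`, which bears C6 and C7.

In the drawing, N9 carries a benzene ring that bears a cyano group, N5 has the formal positive charge and N4 the formal negative charge. C7 carries a methoxy group, C6 a methyl group, and the two carbons share a double bond. Two bonds form, N9-C6 and N4-C7, and these close the ring. N9-N5 drops to a single bond, and C6-C7 drops to a single bond. N4 and N5 are drawn doubly bonded on both sides of the arrow.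

With a methoxy group on one carbon and a methyl group on the other, how long is each new bond at the transition state? The optimised structure has N9-C6 at 2.17 Å and N4-C7 at 2.17 Å at the transition state. The closed ring has an N9-C6 distance of 1.47 Å at the product end of the path and an N4-C7 distance of 1.49 Å.

How far has each bond come along its change? Here the bond orders are of Wiberg's kind, in the IAO basis, at B3LYP-D3(BJ)/def2-SVP. The saddle point carries a bond order of 0.30 for N9-C6 at the transition state and a bond order of 0.34 for N4-C7. On average the two forming bonds stand at 34% of their change in bond order, and the calculation assigns a synchronicity of 0.94 at the transition state. Among the bonds of the starting molecules, the same point has a bond order of 1.36 for N9-N5 at the transition state, a bond order of 1.45 for C6-C7 and a bond order of 2.06 for N5-N4. Where does this point lie between the two ends of the path? The saddle point is early, and along the path the bonds change in one stage.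

How high is the climb to this point? For the energies, here the level is ωB97M-V/def2-TZVP//B3LYP-D3(BJ)/def2-SVP in the gas phase, energies are told in free energy (harmonic, 1 M) and a barrier is measured from the separated molecules, save where something else is named. The calculation gives a 32.6 kcal/mol barrier in free energy (harmonic, 1 M) above the separated molecules at ωB97M-V/def2-TZVP//B3LYP-D3(BJ)/def2-SVP in the gas phase.

What does it cost to bend each partner into shape? The electronic distortion energy of partner A at B3LYP-D3(BJ)/def2-SVP in the gas phase, 24.2 kcal/mol, is larger than that of partner B, 10.2 kcal/mol. Against these costs stands an electronic interaction energy of -19.6 kcal/mol between the two distorted partners at the transition state at B3LYP-D3(BJ)/def2-SVP in the gas phase.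

Which pair of frontier orbitals lies closer in energy? The gap from the HOMO of partner A to the LUMO of partner B at B3LYP-D3(BJ)/def2-SVP, 7.8 eV, is larger than the gap from the HOMO of partner B to the LUMO of partner A at B3LYP-D3(BJ)/def2-SVP, 3.7 eV.

Where does the step end? The computed balance of the two sides is a -17.0 kcal/mol reaction energy in free energy (harmonic, 1 M) between the separate, relaxed molecules of the two sides at ωB97M-V/def2-TZVP//B3LYP-D3(BJ)/def2-SVP in the gas phase.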